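Which atoms join up in this step, and what can it tell me about a further step like it?

Look at the groups on the reacting atoms in `C=C[C:4]#[N+:7][O-:2].CO[C:9]#[CH:1]>>C=C[c:4]1[n:7][o:2][cH:1][c:9]1OC`: C4 carries a vinyl group, C9 carries a methoxy group, and C1 carries a hydrogen. As drawn, from left to right, this step is a 1,3-dipolar cycloaddition of a nitrile oxide to an alkyne.

The left side holds two molecules. In the nitrile oxide, C4 is triply bonded to N7, N7 bears a positive charge, and the singly bonded O2 bears a negative one. In the alkyne, C9 and C1 share a triple bond. The right side holds one neutral molecule, a five-membered ring running through C4, N7, O2, C1 and C9. Two bonds are new there: C4-C9 forms, joining the nitrile carbon to the methoxy-bearing carbon, and O2-C1 forms, joining the oxygen to the hydrogen-bearing carbon. No bond is gone entirely. C4-N7 and C9-C1 are no longer drawn as triple bonds, and both stand as ring bonds on the product side.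

A reaction energy is the difference between the separate, relaxed molecules of the two sides; electronic energies in the gas phase are used throughout; both levels are run on one set of geometries, from B3LYP-D3(BJ)/def2-SVP. This step's reaction energy reads -82.7 kcal/mol at M06-2X/def2-TZVP and -87.7 kcal/mol at ωB97M-V/def2-TZVP; the shift is -5.0 kcal/mol. Over 231 counted steps of this class, the shift has a median of -4.8 kcal/mol, eight of ten from -5.4 kcal/mol to -3.9 kcal/mol; this step, one of those counted, lies inside that span. On a further step of the class, take 4.8 kcal/mol off the value at M06-2X/def2-TZVP, and the result estimates that step's reaction energy at ωB97M-V/def2-TZVP, allowing 0.9 kcal/mol (how far that span reaches from its median); the margin tells how well the one level can stand in for the other in this class, not how accurate either is. Applied to this step, the rule turns -82.7 kcal/mol into -87.5 kcal/mol (less 4.8 kcal/mol); the calculation at ωB97M-V/def2-TZVP has -87.7 kcal/mol, 0.2 kcal/mol away, inside the margin.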